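Bonds to track in `Fc1cccc(C2([S@@H+:7][SiH2-:1])CC2)c1>>Fc1cccc(C2([S:7][SiH3:1])CC2)c1`: Si1-H7 forms, S7-H7 breaks. The step drawn here, read from left to right, is a shift of a hydrogen from sulfur to silicon in the Lewis adduct of a silylene with a single thiol molecule, the second half of the insertion into the S-H bond, computed in the gas phase. As drawn, H7 is bonded to S7, which carries a formal plus charge, and S7 is bonded to Si1, which carries a formal minus charge. A three-membered carbon ring in the molecule also bears a fluorophenyl group. In the product `Fc1cccc(C2([S:7][SiH3:1])CC2)c1`, both formal charges are gone and the former H7 is bonded to Si1.

Questions for myself: how high is the saddle point for moving H7 across? Is "the barrier" one number here? What happens to it as the kind of energy changes, and where does the count start?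

Convention for these notes: the level is ωB97M-V/def2-TZVP//B3LYP-D3(BJ)/def2-SVP in the gas phase, the energies are given in electronic energy and a barrier is counted from the reactant at its lowest located minimum, unless something else is named. Starting from the bare electronic energy, the calculation gives a 19.6 kcal/mol barrier at ωB97M-V/def2-TZVP//B3LYP-D3(BJ)/def2-SVP in the gas phase, in electronic energy, above the reactant at its lowest located minimum.

Zero-point energy is the vibrational energy a molecule retains even in its lowest vibrational state. With that term included, the saddle point stands at a 17.3 kcal/mol barrier at ωB97M-V/def2-TZVP//B3LYP-D3(BJ)/def2-SVP in the gas phase, in electronic energy with zero-point energy, above the reactant at its lowest located minimum. For comparison, at B3LYP-D3(BJ)/def2-SVP in the gas phase, electronic energy with zero-point energy in place of electronic energy lowers the barrier, counted from the reactant at its lowest located minimum, by 2.3 kcal/mol.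

Enthalpy comes next, and the step shows a 17.2 kcal/mol barrier at ωB97M-V/def2-TZVP//B3LYP-D3(BJ)/def2-SVP in the gas phase, in enthalpy, above the reactant at its lowest located minimum. Beside it, at B3LYP-D3(BJ)/def2-SVP in the gas phase, enthalpy in place of electronic energy lowers the barrier, counted from the reactant at its lowest located minimum, by 2.4 kcal/mol.

Then free energy, where the climb comes out as a 17.1 kcal/mol barrier at ωB97M-V/def2-TZVP//B3LYP-D3(BJ)/def2-SVP in the gas phase, in free energy (harmonic, 1 atm), above the reactant at its lowest located minimum. Its counterpart: at B3LYP-D3(BJ)/def2-SVP in the gas phase, free energy (harmonic, 1 atm) in place of electronic energy lowers the barrier, counted from the reactant at its lowest located minimum, by 2.5 kcal/mol.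

The treatment of low modes is the next item, giving a 17.3 kcal/mol barrier at ωB97M-V/def2-TZVP//B3LYP-D3(BJ)/def2-SVP in the gas phase, in free energy (low modes after Grimme, 1 atm), above the reactant at its lowest located minimum. Alongside that, at B3LYP-D3(BJ)/def2-SVP in the gas phase, free energy (low modes after Grimme, 1 atm) in place of electronic energy lowers the barrier, counted from the reactant at its lowest located minimum, by 2.3 kcal/mol.

Now the standard state. The harmonic treatment gives a 17.1 kcal/mol barrier at ωB97M-V/def2-TZVP//B3LYP-D3(BJ)/def2-SVP in the gas phase, in free energy (harmonic, 1 M), above the reactant at its lowest located minimum. The treatment of low modes gives a 17.3 kcal/mol barrier at ωB97M-V/def2-TZVP//B3LYP-D3(BJ)/def2-SVP in the gas phase, in free energy (low modes after Grimme, 1 M), above the reactant at its lowest located minimum. For the first of these, at B3LYP-D3(BJ)/def2-SVP in the gas phase, free energy (harmonic, 1 M) in place of electronic energy lowers the barrier, counted from the reactant at its lowest located minimum, by 2.5 kcal/mol. For the second, at B3LYP-D3(BJ)/def2-SVP in the gas phase, free energy (low modes after Grimme, 1 M) in place of electronic energy lowers the barrier, counted from the reactant at its lowest located minimum, by 2.3 kcal/mol.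

So far every barrier has been counted from the reactant at its lowest located minimum. Where else can the count start? The path has a minimum of its own at the reactant end. Counted from there, the step has a 17.2 kcal/mol barrier at ωB97M-V/def2-TZVP//B3LYP-D3(BJ)/def2-SVP in the gas phase, in electronic energy, above the minimum at the reactant end of the path.

Last question: where does the step lead? The step has a reaction energy of -46.7 kcal/mol at B3LYP-D3(BJ)/def2-SVP in the gas phase, in electronic energy, between the minima at the two ends of the path. The path closes with a reaction energy of -47.9 kcal/mol at ωB97M-V/def2-TZVP//B3LYP-D3(BJ)/def2-SVP in the gas phase, in electronic energy, between the minima at the two ends of the path.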